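Student: How high is the barrier for this cycloaddition, and how does the number depend on the level at which it is evaluated?

Tutor: Let us begin with the drawn structures. One reactant, `CC(C)[C:4]#[N+:9][O-:8]`, has a carbon C4 that carries an isopropyl group and is triply bonded to N9. N9 bears a formal positive charge, and its neighbour O8 bears a formal negative charge. The other reactant, `C/[CH:2]=[CH:3]/C=O`, has a double bond between C2 and C3. C2 carries a methyl group, and C3 carries the aldehyde group. In the product, `CC(C)[C:4]1=[N:9][O:8][C@@H:3](C=O)[C@@H:2]1C`, C4 is joined to C2 and O8 is joined to C3, so a ring of five atoms is drawn, with the methyl and aldehyde groups on neighbouring ring carbons.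

Two bonds form: C4-C2 and O8-C3. Meanwhile C4-N9 drops to a double bond and C2-C3 drops to a single bond. At the saddle point the reacting atoms form a ring of five atoms, and the aldehyde's carbonyl group lies s-cis to the reacting C2-C3 double bond.

The saddle point and the minima on both sides were optimised at B3LYP-D3(BJ)/def2-SVP in the gas phase, and every other level is a single point on those geometries. What does the climb cost at the geometry's own level? What do the other two levels give for the same step? A convention comes before any energy: energies are given in electronic energy at B3LYP-D3(BJ)/def2-SVP in the gas phase, unless something else is named, and a barrier is counted from the separated molecules.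

For the geometry's own level the calculation finds a 6.7 kcal/mol barrier in electronic energy above the separated molecules at B3LYP-D3(BJ)/def2-SVP in the gas phase. The step as a whole comes with a reaction energy of -37.1 kcal/mol in electronic energy between the separate, relaxed molecules of the two sides at B3LYP-D3(BJ)/def2-SVP in the gas phase.

Now keep the name of the functional and exchange the basis set. The single points yield a 5.9 kcal/mol barrier in electronic energy above the separated molecules at B3LYP-D3(BJ)/6-31G(d)//B3LYP-D3(BJ)/def2-SVP in the gas phase. As for the shift, set against B3LYP-D3(BJ)/def2-SVP, B3LYP-D3(BJ)/6-31G(d)//B3LYP-D3(BJ)/def2-SVP moves the barrier, counted from the separated molecules, by 0.8 kcal/mol, which counts as about the same, both in electronic energy in the gas phase. Between the two sides this level has a reaction energy of -39.9 kcal/mol in electronic energy between the separate, relaxed molecules of the two sides at B3LYP-D3(BJ)/6-31G(d)//B3LYP-D3(BJ)/def2-SVP in the gas phase.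

The third level differs in both parts of its name. Its single points come with a 15.6 kcal/mol barrier in electronic energy above the separated molecules at M06-2X/def2-TZVP//B3LYP-D3(BJ)/def2-SVP in the gas phase. The two sides are separated here by a reaction energy of -39.8 kcal/mol in electronic energy between the separate, relaxed molecules of the two sides at M06-2X/def2-TZVP//B3LYP-D3(BJ)/def2-SVP in the gas phase. As for the barrier's shift, set against B3LYP-D3(BJ)/def2-SVP, M06-2X/def2-TZVP//B3LYP-D3(BJ)/def2-SVP raises the barrier, counted from the separated molecules, by 8.9 kcal/mol, both in electronic energy in the gas phase.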